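`C[Si](C)(C)[C:2]#[N+:9][O-:7].C[C:1]1=[CH:5]C1>>C[Si](C)(C)[C:2]1=[N:9][O:7][C@@:1]2(C)C[C@@H:5]12`

`CC[C:2]#[N+:9][O-:7].C[C:1]1=[CH:5]C1>>CC[C:2]1=[N:9][O:7][C@@:1]2(C)C[C@@H:5]12`

As drawn, from left to right, either reaction is a 1,3-dipolar cycloaddition of a nitrile oxide to an alkene.

One thing differs between the two drawings: the group on C2 of the nitrile oxide, a trimethylsilyl group in the trimethylsilyl member and an ethyl group in the ethyl member. In the trimethylsilyl member, silicon is bonded straight to C2; in the ethyl member, the methylene carbon of the ethyl group is. Either way the group sits directly on a reacting atom, one that gains a bond. The rest of the nitrile oxide is the chain C2, N9, O7, with a formal plus charge on N9 and a formal minus charge on O7. The partner in both members is methylcyclopropene, a three-membered ring with the double bond C5-C1, a methyl group on C1 and one hydrogen on C5.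

Two bonds form in both members: C2-C5 closes at one end and O7-C1 at the other. C2-N9 drops to a double bond, and C5-C1 drops to a single bond. Each product holds every atom of its two partners. C2, N9, O7, C1 and C5 now make a five-membered ring, fused to the three-membered ring along C1-C5. The varied group remains on C2, and the methyl group remains on C1.

Which barrier is the lower is said only for gaps over 1.0 kcal/mol; the numbers compared are electronic energies in the gas phase; both members' barriers are counted from the separated molecules; the energies at both levels rest on the geometries optimised at B3LYP-D3(BJ)/def2-SVP.

At B3LYP/def2-SVP one finds a barrier of 17.8 kcal/mol for the trimethylsilyl member and of 12.4 kcal/mol for the ethyl member; the ethyl member's is the lower by 5.4 kcal/mol.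

At B3LYP-D3(BJ)/def2-SVP, the trimethylsilyl member has a barrier of 10.3 kcal/mol and the ethyl member one of 6.0 kcal/mol: the ethyl member has the lower one, by 4.3 kcal/mol.

Going from B3LYP/def2-SVP to B3LYP-D3(BJ)/def2-SVP, the barrier of the trimethylsilyl member moves by -7.5 kcal/mol, that of the ethyl member by -6.4 kcal/mol; with its sign, as the ethyl member's barrier less the trimethylsilyl member's, the gap reads -5.4 kcal/mol and then -4.3 kcal/mol: a move of 1.1 kcal/mol.

For the 781 pairs counted in this class, which 884 reactions make up, barriers move by 7.6 kcal/mol in the median, gaps by 0.5 kcal/mol, each taken without its sign; in eight of ten pairs the gap moves by 1.2 kcal/mol at most; counted over the 420 pairs whose gap is called at B3LYP/def2-SVP: the same order at B3LYP-D3(BJ)/def2-SVP in 353, the other order in 8, too close to call in 59; this pair is one of those counted.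

If a further pair of this class is in question, the gap at B3LYP/def2-SVP carries over to B3LYP-D3(BJ)/def2-SVP as it is, within 1.2 kcal/mol in eight cases of ten; a barrier by itself moves by 7.6 kcal/mol in the median, at least twice as far as a gap (0.5 kcal/mol); what is counted is how the change of level carries through a pair, not the error of either level.

With 1.1 kcal/mol, the move of this pair's gap lies within the 1.2 kcal/mol that eight of ten keep; the pair's order holds: the ethyl member has the lower barrier at B3LYP/def2-SVP and at B3LYP-D3(BJ)/def2-SVP.

How often such an estimate holds was counted on some computed cases of the class; for further cases it may hold less often.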